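The forecaster's first thought was that the sulfilimine nitrogen would be the atom to watch. The step as drawn is `C[CH:5]([CH3:8])[S@:9](C)=[N:4]C(=O)C#N>>C[CH:5]=[CH2:8].C[S:9][NH:4]C(=O)C#N`.

The step drawn here, read from left to right, is a syn elimination of a sulfilimine over five centres, the nitrogen taking the beta hydrogen, giving an alkene and a sulfenamide.

Reading the drawing, S9 carries a methyl group, the carbon C5 and a double bond to N4. C5 is the central carbon of an isopropyl group, and C8 is one of its two methyl carbons, with H8 among the hydrogens on C8. N4 carries a carbonyl group, and the carbonyl carbon carries a cyano group. H8-N4 forms, H8-C8 breaks, C5-S9 breaks, S9-N4 drops to a single bond and C8-C5 rises to a double bond, which gives the alkene `C=CC` and the sulfenamide `CSNC(=O)C#N`.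

The forecaster reasoned that N4 would reach over to take H8 from C8 while C5-S9 broke in the same motion. It reasoned that the acyl group with its cyano substituent would make N4 less basic and the hydrogen harder to take. The forecaster argued that the same pull would weaken the ylide character of the sulfur-nitrogen bond and stabilise the departing sulfenamide. It also expected the secondary carbon C5 to give a reasonably stabilised incipient alkene. The forecaster judged that these opposing effects would net out to a barrier calling for real thermal push, and it named a single figure.

On the geometry, the forecaster assumed that the elimination would be fairly synchronous. C5-S9 was expected to be clearly breaking but not gone, and H8 should stand between C8 and N4. The forecaster guessed a length for each of the two bonds. It judged that neither change would be far advanced or barely begun, and it concluded that the transition state would be central.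

Now to the calculation, and to the energy. The setting, unless another is named: enthalpy, PBE0-D3(BJ)/def2-TZVP//B3LYP-D3(BJ)/def2-SVP, the gas phase, with a barrier measured from the minimum at the reactant end of the path. How high is the climb? For this step the calculation gives a 26.6 kcal/mol barrier at PBE0-D3(BJ)/def2-TZVP//B3LYP-D3(BJ)/def2-SVP in the gas phase, in enthalpy, above the minimum at the reactant end of the path. The blind forecast of 27.0 kcal/mol for the barrier in enthalpy above the minimum at the reactant end of the path at PBE0-D3(BJ)/def2-TZVP//B3LYP-D3(BJ)/def2-SVP in the gas phase proved 0.4 kcal/mol too high, which counts as a hit. The step as a whole carries a 3.6 kcal/mol reaction energy at PBE0-D3(BJ)/def2-TZVP//B3LYP-D3(BJ)/def2-SVP in the gas phase, in enthalpy, between the minima at the two ends of the path.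

What happens to the carbon-sulfur bond, the one that has to let go? The reactant has a C5-S9 distance of 1.85 Å at the reactant end of the path, and the optimised structure at the transition state has a C5-S9 distance of 2.49 Å at the transition state. The forecast of 2.35 Å for C5-S9 proved 0.14 Å too short, which counts as a hit.

Where does the hydrogen stand on its way over? Its old bond goes from an H8-C8 distance of 1.10 Å at the reactant end of the path to an H8-C8 distance of 1.28 Å at the transition state. The new bond to nitrogen comes in with an H8-N4 distance of 1.43 Å. The forecast of 1.35 Å for H8-N4 proved 0.08 Å too short, which counts as a hit.

For the bonding itself, a note on terms: the bond orders are of Wiberg's kind, in the IAO basis and the charges are IAO charges, at B3LYP-D3(BJ)/def2-SVP. The transition state has an H8-N4 bond order of 0.34 at the transition state and a C5-S9 bond order of 0.39. The carbon-carbon bond of the coming alkene stands at a C8-C5 bond order of 1.35. The bond order of H8-C8 at the transition state, 0.54, is larger than that of C5-S9, 0.39.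

What of the charges on the two atoms that part? S9 has 0.86 e on S9 at the reactant end of the path and then 0.48 e on S9 at the transition state. C5 has -0.16 e on C5 at the reactant end of the path and then -0.03 e on C5 at the transition state.

How far has each bond come? H8-N4 has made 40% of its change in bond order, and H8-C8 has made 44% of its change in bond order. H8-C8 and H8-N4 are about equally far along at the transition state. C5-S9 has made 57% of its change in bond order at the transition state, and at the transition state, C5-S9 is further along than H8-N4. Along the path the bonds change in one stage, and along the path H8-C8 and H8-N4 change together. Across the three bonds the calculation has a synchronicity of 0.89 at the transition state. On average the three forming and breaking bonds stand at 47% of their change in bond order at the transition state. The blind forecast that the transition state would be central holds: this is a central transition state.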